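`C[C:4](=[CH:9][CH-:5][N+:6](c1ccc(Br)cc1)=[CH2:10])[CH3:8]`

Read from the drawing alone, the reacting atoms have these neighbours: C8 is one of two methyl carbons on C4, C4 is joined by a double bond to C9, and C10 is a methylene carbon joined by a double bond to N6, which carries a formal positive charge and an aryl ring with bromine para to nitrogen. The step is drawn as `C[C:4](=[CH:9][CH-:5][N+:6](c1ccc(Br)cc1)=[CH2:10])[CH3:8]>>C[C:4](/[CH:9]=[CH:5]\[N:6](c1ccc(Br)cc1)[CH3:10])=[CH2:8]`. As drawn, from left to right, this step is a [1,6] shift of hydrogen from a methyl group, cis to the dipole on the far carbon of the vinyl group, to the methylene end of a vinyl azomethine ylide, giving an N-methyl-1-aminodiene.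

On the reactant side, the ylide carries its formal negative charge on C5, which bears one hydrogen and stands between C9 and N6. The vinyl group of the ylide consists of C9 and C4, with C4 as its far carbon and both methyl groups attached there. The product is a neutral diene with no formal charge on C5 or N6; C8 is its terminal methylene carbon, and the other methyl group sits on C4. N6 in the product is an amine nitrogen bearing the aryl ring, C5 of the diene, and C10, now a methyl carbon. One bond is new on the product side, H8-C10, and one is gone, H8-C8: H8 passes from C8 to C10. C8-C4 rises to a double bond and C9-C5 rises to a double bond, while C4-C9 drops to a single bond and N6-C10 drops to a single bond.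

Each reaction energy is taken between the reactant and the product, each at its lowest located minimum; one set of geometries, optimised at B3LYP-D3(BJ)/def2-SVP, serves both levels; the energies are electronic, in the gas phase. This step's reaction energy reads -29.0 kcal/mol at M06-2X/def2-TZVP and -30.2 kcal/mol at ωB97M-V/def2-TZVP, a shift of -1.2 kcal/mol. Within the class, over 127 counted steps, the median shift is -1.7 kcal/mol and eight of ten fall between -2.6 kcal/mol and -1.0 kcal/mol; among those counted, this step lies inside that span. With a further step of this class in hand, take 1.7 kcal/mol off the value at M06-2X/def2-TZVP, and the result estimates that step's reaction energy at ωB97M-V/def2-TZVP; 0.9 kcal/mol is the margin (how far that span reaches from its median); it is the shift's spread that the margin measures: how near either level comes to the true value is another matter; the margin, 0.9 kcal/mol, is more than half of the median's 1.7 kcal/mol: the rule tells which way the reaction energy shifts rather than by how much. Worked on this step, -29.0 kcal/mol less 1.7 kcal/mol makes -30.7 kcal/mol; the value computed at ωB97M-V/def2-TZVP is -30.2 kcal/mol, a gap of 0.5 kcal/mol, inside the margin; without the median shift the two values lie 1.2 kcal/mol apart.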